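Read from the structures, the reaction `[CH:8]#[N+:4][CH2-:9].C[C:3]([N+](=O)[O-])=[CH2:2]>>C[C@:3]1([N+](=O)[O-])[CH:8]=[N:4][CH2:9][CH2:2]1` places its substituents on one reacting carbon. C3 bears a methyl group and a nitro group, whereas C2, its partner in the carbon-carbon double bond, is a methylene end with two hydrogens. As drawn, from left to right, this step is a 1,3-dipolar cycloaddition of a nitrile ylide to an alkene.

The nitrile ylide `[CH:8]#[N+:4][CH2-:9]` is an open chain of three heavy atoms, C8, N4 and C9. C8 is one end of the chain, with one hydrogen and a triple bond to N4. N4 stands in the middle, bears no hydrogen and carries a formal positive charge. C9, the other end, is a methylene group with a formal negative charge. The alkene `[CH2:2]=[C:3](C)[N+](=O)[O-]` has its formal charges away from the reacting atoms, on the nitrogen and one oxygen of the nitro group. The labels pair the ends of the two molecules: the new bonds are C8-C3 and C9-C2, so two bonds form, each joining an end of the ylide to an end of the alkene. In the same step, C3-C2 drops to a single bond. No bond breaks as drawn. The product `C[C@:3]1([N+](=O)[O-])[CH:8]=[N:4][CH2:9][CH2:2]1` is a five-membered ring of C3, C8, N4, C9 and C2. New in it are the two carbon-carbon bonds and a carbon-nitrogen double bond in place of the triple bond, and N4 and C9 are now formally neutral. C3 is a stereocentre as drawn, bearing the methyl group, the nitro group, C8 and C2.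

Gas phase, electronic energies, barriers from the complex of the two partners; the geometries come from B3LYP-D3(BJ)/def2-SVP. At B3LYP-D3(BJ)/def2-SVP the saddle point lies 0.7 kcal/mol below the separated molecules and above the complex to which they first bind, 6.7 kcal/mol below them: the barriers here count from that complex. One caution: in a basis of this size each partner borrows the other's basis functions once the two are close, which lowers the complex and the transition state by a few kcal/mol against the separated molecules (basis-set superposition). This step's barrier is 6.0 kcal/mol at B3LYP-D3(BJ)/def2-SVP and 6.0 kcal/mol at B3LYP-D3(BJ)/def2-TZVP: it moves by 0.0 kcal/mol. Over 193 steps of the class, computed alike, that change has a median of +0.3 kcal/mol; its middle eight tenths run from -0.3 kcal/mol to +0.7 kcal/mol: this step lies inside that span. A small median move, +0.3 kcal/mol: what counts on a next step of this class computed alike is the allowance, 0.6 kcal/mol around the barrier at B3LYP-D3(BJ)/def2-SVP with the median added: it held in eight of ten or more of these steps. This step's own sum, 6.3 kcal/mol, misses its barrier at B3LYP-D3(BJ)/def2-TZVP by 0.3 kcal/mol: within the allowance; with nothing added the two barriers lie 0.0 kcal/mol apart; this step is itself among the 193 steps counted.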